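The diene `[CH2:6]=[CH:1]/[CH:2]=[CH:8]\C` carries a methyl group on C8 and ends in a bare methylene, C6. The aldehyde `[O:4]=[CH:7]c1cc(F)cc(F)c1` holds C7 and O4, and C7 bears a phenyl ring with two fluorines on it. The reaction as drawn is `C/[CH:8]=[CH:2]\[CH:1]=[CH2:6].Fc1cc(F)cc([CH:7]=[O:4])c1>>C[C@H:8]1[CH:2]=[CH:1][CH2:6][C@H:7](c2cc(F)cc(F)c2)[O:4]1`.

As drawn, from left to right, this step is a hetero-Diels-Alder reaction of a diene with a heterodienophile.

What must change? C6-C7 and C8-O4 form. C1-C2 rises to a double bond. C6-C1 drops to a single bond, C2-C8 drops to a single bond and C7-O4 drops to a single bond. The product is a six-membered ring with one oxygen, and the methyl group stays on C8.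

How high should the climb be? The forecaster reasoned that the diene would have to twist out of its more comfortable form at a cost in energy. It thought the methyl group on C8 would point inward toward the new ring and add to that cost. The forecaster expected the fluorines to make C7 somewhat more electrophilic and to help a little. It judged that a carbonyl with no acid to activate it would add slowly. The forecaster expected noticeably more activation than for the all-carbon analogue.

And how far down should the step go? The forecaster reasoned that two pi bonds would be traded for two sigma bonds and that one would be a strong carbon-oxygen bond. It thought the strong carbonyl pi bond given up and the aryl ring's lost conjugation would take some of that back. The forecaster expected a clearly downhill step that would give less than a purely carbon cycloaddition.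

In what follows, the level is ωB97M-V/def2-TZVP//B3LYP-D3(BJ)/def2-SVP in the gas phase, the energies are given in electronic energy and a barrier is counted from the separated molecules, unless something else is named. The two molecules face a barrier of 26.6 kcal/mol at ωB97M-V/def2-TZVP//B3LYP-D3(BJ)/def2-SVP in the gas phase, in electronic energy, above the separated molecules. The blind forecast of 27.0 kcal/mol for the barrier in electronic energy above the separated molecules at ωB97M-V/def2-TZVP//B3LYP-D3(BJ)/def2-SVP in the gas phase came out 0.4 kcal/mol too high, which counts as a hit.

From where is that climb counted? The separated molecules are one zero, and the complex that the two partners form is another. The same saddle point carries a barrier of 29.2 kcal/mol at ωB97M-V/def2-TZVP//B3LYP-D3(BJ)/def2-SVP in the gas phase, in electronic energy, above the complex of the two partners. Counted from the complex of the two partners the barrier in electronic energy at B3LYP-D3(BJ)/def2-SVP in the gas phase is 3.8 kcal/mol higher than counted from the separated molecules. The depth of the complex is no sharp number here: in a double-zeta basis close partners borrow each other's basis functions, and that lowers both the complex and the transition state by a few kcal/mol against the separated molecules.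

What do other levels make of the same structures? Level after level on the same structures (the saddle point and the minima on both sides, from B3LYP-D3(BJ)/def2-SVP), the barrier in electronic energy above the separated molecules in the gas phase reads 21.3 kcal/mol at B3LYP-D3(BJ)/def2-SVP, 30.8 kcal/mol at B3LYP/6-31G(d), 26.5 kcal/mol at M06-2X/def2-TZVP, 26.5 kcal/mol at ωB97X-D/6-311+G(d,p) and 26.6 kcal/mol at ωB97M-V/def2-TZVP. Each level can also be held against the one that made the geometries. Set against B3LYP-D3(BJ)/def2-SVP, B3LYP/6-31G(d)//B3LYP-D3(BJ)/def2-SVP raises the barrier, counted from the separated molecules, by 9.5 kcal/mol; both barriers are in electronic energy in the gas phase. Next, set against B3LYP-D3(BJ)/def2-SVP, M06-2X/def2-TZVP//B3LYP-D3(BJ)/def2-SVP raises the barrier, counted from the separated molecules, by 5.2 kcal/mol; both barriers are in electronic energy in the gas phase. Last, set against B3LYP-D3(BJ)/def2-SVP, ωB97X-D/6-311+G(d,p)//B3LYP-D3(BJ)/def2-SVP raises the barrier, counted from the separated molecules, by 5.2 kcal/mol; both barriers are in electronic energy in the gas phase.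

Where does the step lead? The step has a reaction energy of -27.2 kcal/mol at ωB97M-V/def2-TZVP//B3LYP-D3(BJ)/def2-SVP in the gas phase, in electronic energy, between the separate, relaxed molecules of the two sides. The blind forecast of -17.0 kcal/mol for the reaction energy in electronic energy between the separate, relaxed molecules of the two sides at ωB97M-V/def2-TZVP//B3LYP-D3(BJ)/def2-SVP in the gas phase came out 10.2 kcal/mol too high. The path has a reaction energy of -24.0 kcal/mol at ωB97M-V/def2-TZVP//B3LYP-D3(BJ)/def2-SVP in the gas phase, in electronic energy, between the minima at the two ends of the path. The path also has a reaction energy of -20.0 kcal/mol at B3LYP-D3(BJ)/def2-SVP in the gas phase, in electronic energy, between the minima at the two ends of the path.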